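`CC(C)C[c:1]1[n:6][s:9][c:7](=O)[o:3]1`

An isobutyl group sits on C1, which also binds N6 and O3. C7 lies between O3 and S9 and carries a carbonyl oxygen, and N6 joins C1 to S9. The reactant is a five-membered ring. The step as drawn is `CC(C)C[c:1]1[n:6][s:9][c:7](=O)[o:3]1>>CC(C)C[C:1]#[N+:6][S-:9].O=[C:7]=[O:3]`. The step drawn here, read from left to right, is a loss of carbon dioxide from a 1,3,4-oxathiazol-2-one to a nitrile sulfide. Two ring bonds break, C1-O3 and S9-C7. C7 leaves with O3 and the carbonyl oxygen as carbon dioxide, and C1, N6 and S9 stay joined in a chain. As drawn, C1-N6 becomes a triple bond and C7-O3 a double bond.

From the structures alone, the climb should be a serious one. The forecaster reasoned that C1-O3 was a strong carbon-oxygen single bond stiffened by conjugation with the ring's carbon-nitrogen double bond. It expected the nascent nitrile sulfide to develop dipolar character on the way up, and it thought that a ring fragmentation releasing carbon dioxide and a reactive dipole would need heating. The forecaster judged that the isobutyl group would neither raise nor lower the barrier much. For the far end of the step, the forecaster reasoned that the great stability of carbon dioxide would be offset by the high energy of the charge-separated nitrile sulfide. It expected the loss of the ring's cyclic delocalisation to count against the step as well, and it concluded that the fragmentation would be uphill in electronic energy.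

Now to the height of the climb. Unless something else is named, an energy here is an electronic energy at ωB97M-V/def2-TZVP on geometries from B3LYP-D3(BJ)/def2-SVP in the gas phase, and a barrier is counted from the reactant at its lowest located minimum. For this saddle point the calculation finds a barrier in electronic energy above the reactant at its lowest located minimum at ωB97M-V/def2-TZVP//B3LYP-D3(BJ)/def2-SVP in the gas phase that comes to 38.6 kcal/mol. The blind forecast of 34.0 kcal/mol for the barrier in electronic energy above the reactant at its lowest located minimum at ωB97M-V/def2-TZVP//B3LYP-D3(BJ)/def2-SVP in the gas phase lies 4.6 kcal/mol under the calculated value.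

What happens when the structures stay put and only the method changes? With the saddle point and the minima on both sides kept as optimised at B3LYP-D3(BJ)/def2-SVP, the barrier in electronic energy above the reactant at its lowest located minimum in the gas phase comes to 32.2 kcal/mol at B3LYP-D3(BJ)/def2-SVP, 33.2 kcal/mol at B3LYP/6-31G(d), 37.9 kcal/mol at PBE0-D3(BJ)/def2-SVP, 35.6 kcal/mol at ωB97X-D/6-311+G(d,p) and 38.6 kcal/mol at ωB97M-V/def2-TZVP. Three comparisons then take the geometry's own method as the yardstick. Set against B3LYP-D3(BJ)/def2-SVP, B3LYP/6-31G(d)//B3LYP-D3(BJ)/def2-SVP moves the barrier, counted from the reactant at its lowest located minimum, by 1.0 kcal/mol, which counts as about the same, both in electronic energy in the gas phase. Next, set against B3LYP-D3(BJ)/def2-SVP, PBE0-D3(BJ)/def2-SVP//B3LYP-D3(BJ)/def2-SVP raises the barrier, counted from the reactant at its lowest located minimum, by 5.7 kcal/mol, both in electronic energy in the gas phase. The third comparison runs the same way: set against B3LYP-D3(BJ)/def2-SVP, ωB97X-D/6-311+G(d,p)//B3LYP-D3(BJ)/def2-SVP raises the barrier, counted from the reactant at its lowest located minimum, by 3.4 kcal/mol, both in electronic energy in the gas phase.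

Two continuum solvents come last, each in two models. Going from the gas phase to a conductor-like polarizable continuum model of acetonitrile at B3LYP-D3(BJ)/def2-SVP, in electronic energy, lowers the barrier, counted from the reactant at its lowest located minimum, by 2.2 kcal/mol, and going from the gas phase to the SMD (solvation model based on density) continuum model of acetonitrile at B3LYP-D3(BJ)/def2-SVP, in electronic energy, lowers the barrier, counted from the reactant at its lowest located minimum, by 2.7 kcal/mol. For the second solvent, going from the gas phase to a conductor-like polarizable continuum model of toluene at B3LYP-D3(BJ)/def2-SVP, in electronic energy, lowers the barrier, counted from the reactant at its lowest located minimum, by 1.1 kcal/mol, and going from the gas phase to the SMD (solvation model based on density) continuum model of toluene at B3LYP-D3(BJ)/def2-SVP, in electronic energy, lowers the barrier, counted from the reactant at its lowest located minimum, by 1.5 kcal/mol.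

Where does the step lead? The step carries a 16.5 kcal/mol reaction energy in electronic energy between the minima at the two ends of the path at ωB97M-V/def2-TZVP//B3LYP-D3(BJ)/def2-SVP in the gas phase. It also carries an 8.9 kcal/mol reaction energy in electronic energy between the minima at the two ends of the path at B3LYP-D3(BJ)/def2-SVP in the gas phase. The fragments show a 21.1 kcal/mol reaction energy in electronic energy between the separate, relaxed molecules of the two sides at ωB97M-V/def2-TZVP//B3LYP-D3(BJ)/def2-SVP in the gas phase. The blind forecast of 8.0 kcal/mol for the reaction energy in electronic energy between the separate, relaxed molecules of the two sides at ωB97M-V/def2-TZVP//B3LYP-D3(BJ)/def2-SVP in the gas phase lies 13.1 kcal/mol under the calculated value.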